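Which bonds does the step below make and lose, and where does it stand in its class? In `Cl[C:8]1=[CH:1]C[CH:5]=[CH:4]1.c1ccc([C:7](c2ccccc2)=[S:9])cc1>>Cl[C:8]1=[CH:4][C@@H:5]2C[C@H:1]1[S:9][C:7]2(c1ccccc1)c1ccccc1`, a chlorine sits on C8, directly beside the reacting carbon C1, and two phenyl groups sit on the reacting carbon C7. The step drawn here, read from left to right, is a hetero-Diels-Alder reaction of a diene with a thiocarbonyl compound. The diene is a chlorocyclopentadiene, a ring of five carbons with a methylene carbon between C1 and C5. Its double bonds are C8-C1 and C5-C4, and the single bond C4-C8 links them. C1 and C5 are the ends of the diene, and each bears one hydrogen, as does C4. The thiocarbonyl compound is thiobenzophenone: C7 is doubly bonded to S9, and S9 has no other partner. The product is a bridged bicyclic sulfide with seven ring atoms. Its bridgeheads C1 and C5 are linked by the methylene carbon, by the pair C8 and C4, and by the pair S9 and C7. On the product side, C1-S9 is a new bond, which puts sulfur beside the chlorine-bearing C8. C5-C7 is a new bond, which puts the diphenyl carbon beside C4. C8-C1 drops to a single bond, C5-C4 drops to a single bond, C7-S9 drops to a single bond, and C4-C8 rises to a double bond. C1 and C5 are drawn as stereocentres, with their configurations fixed in the product structure. Electronic energies in the gas phase are used throughout; the geometries come from B3LYP-D3(BJ)/def2-SVP and stay the same at both levels; by reaction energy is meant the difference between the separate, relaxed molecules of the two sides. The reaction energy of this step is -20.7 kcal/mol at B3LYP-D3(BJ)/def2-SVP, -14.9 kcal/mol at B3LYP-D3(BJ)/def2-TZVP; that is a shift of +5.8 kcal/mol. Among the 160 steps counted for this class, the shift has a median of +5.4 kcal/mol, eight of ten from +4.4 kcal/mol to +6.3 kcal/mol; among those counted, this step lies inside that span. For a further step in this class, the estimate of the reaction energy at B3LYP-D3(BJ)/def2-TZVP is the value at B3LYP-D3(BJ)/def2-SVP plus 5.4 kcal/mol, with a margin of 1.0 kcal/mol (how far that span reaches from its median); the margin is on the shift between the two levels alone, not on how accurate either level is. On this step: -20.7 kcal/mol plus 5.4 kcal/mol gives -15.3 kcal/mol; the calculation at B3LYP-D3(BJ)/def2-TZVP has -14.9 kcal/mol, 0.4 kcal/mol away, inside the margin; if the 5.4 kcal/mol is left out, the gap comes to 5.8 kcal/mol. For steps of this kind the more reliable ωB97M-V/def2-TZVP puts the reaction energy about 9 kcal/mol lower than B3LYP-D3(BJ)/def2-TZVP does, which would make it about -24 kcal/mol for this step.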